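In `C1C[C:5](=[O+:3][O-:7])C1.CC(C)C[NH2:1]>>CC(C)C[NH:1][C:5]1([O:3][OH:7])CCC1` the bonds to make are C5-N1 and O7-H1, and the bond to break is N1-H1. The step drawn here, read from left to right, is an addition of an N-H bond across a carbonyl oxide. One reactant, `[O-:7][O+:3]=[C:5]1CCC1`, is a carbonyl oxide built on a four-membered carbon ring. C5 is a ring atom, bonded to two ring methylene carbons and double-bonded to O3. O3 carries the formal positive charge and a single bond to O7, and O7 carries the formal negative charge at the end of the chain. The other reactant, `CC(C)C[NH2:1]`, is isobutylamine. Its N1 bears two hydrogens, H1 among them, and a methylene group, and that methylene is joined to a carbon with two methyl groups. The product, `CC(C)C[NH:1][C:5]1([O:3][OH:7])CCC1`, is one neutral molecule with both formal charges gone. In it N1 joins the isobutyl group to C5 and has one hydrogen. H1 passes from N1 to O7, and O7 now ends a hydroperoxy group on C5. C5-O3 drops to a single bond, and C5 has four single bonds: to N1, to O3 and to its two ring neighbours. The energies are electronic, in the gas phase; the geometries come from B3LYP-D3(BJ)/def2-SVP and stay the same at both levels; a reaction energy is the difference between the separate, relaxed molecules of the two sides. At M06-2X/def2-TZVP this step's reaction energy is -52.1 kcal/mol; at ωB97M-V/def2-TZVP it is -51.2 kcal/mol; the shift is +0.9 kcal/mol. Over 41 counted steps of this class, shifts run from +0.4 kcal/mol to +1.6 kcal/mol in eight cases of ten, with a median of +0.9 kcal/mol; among those counted, this step lies inside that span. Given a further step of the class, add 0.9 kcal/mol to its reaction energy at M06-2X/def2-TZVP to estimate the one at ωB97M-V/def2-TZVP, usually to within 0.7 kcal/mol, as far as that span reaches from the median; it is the shift's spread that the margin measures: how near either level comes to the true value is another matter; the margin, 0.7 kcal/mol, is more than half of the median's 0.9 kcal/mol: the rule tells which way the reaction energy shifts rather than by how much. On this step -52.1 kcal/mol plus 0.9 kcal/mol gives -51.2 kcal/mol, which is the value computed at ωB97M-V/def2-TZVP to the tenth; the rule aside, 0.9 kcal/mol separates the value at M06-2X/def2-TZVP from the value at ωB97M-V/def2-TZVP.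

How often such an estimate holds was counted on some computed cases of the class; for further cases it may hold less often.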